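Two structures, nothing else: `C[Si](C)(C)C/[CH:7]=[CH:5]/[CH2:4][S:8][C:1]#[N:9]>>C[Si](C)(C)C[C@@H:7]([CH:5]=[CH2:4])[N:9]=[C:1]=[S:8]`. The forecaster thought first of the silicon group near C7. It reasoned that a silicon atom beta to a positive charge should stabilise that charge strongly.

The step drawn here, read from left to right, is a [3,3]-sigmatropic rearrangement of an allylic cyanate or thiocyanate to an isocyanate or isothiocyanate.

Now I read the drawing myself, one atom at a time. On the left, C4 is bonded to S8. S8 is bonded to C1, and C1 is triple-bonded to N9. C5-C7 is the double bond. C7 carries the trimethylsilylmethyl group. On the right, N9 is bonded to C7, and the silicon group still sits on C7. Sulfur is now bonded to C1 alone. C4 has become a methylene end.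

I commit to the changes bond by bond. N9-C7 forms. S8-C4 breaks. C5-C7 drops to a single bond. C4-C5 rises to a double bond. C1-S8 rises to a double bond. N9-C1 is drawn triple on the left and double on the right. I count round the reacting atoms: C4, C5, C7, N9, C1 and S8. That makes a ring of six atoms in the transition state.

Back to the forecaster. It reasoned that C7 should take on some cationic character as the allyl fragment loosens from sulfur. It concluded that the silicon group should bring the barrier a little below that of the parent allyl thiocyanate. It expected N9-C7 to stay long at the saddle point because nitrogen would be attacking a secondary carbon activated by silicon. It expected S8-C4 to be stretched at the same point. The forecaster concluded that the transition state should be central, with two partial bonds roughly in balance.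

I now turn to the calculation. I take three questions in turn: how long the two bonds are, how high the barrier is, and how far each bond has come.

The saddle point carries a single imaginary frequency of 213i cm-1. The path runs in one stage.

I take the breaking bond now. The path opens with S8-C4 measuring 1.88 Å at the reactant end of the path. The optimised saddle point has S8-C4 measuring 2.72 Å at the transition state. The forecast of 2.50 Å for S8-C4 came out 0.22 Å too short.

Next comes the forming bond. The path closes with N9-C7 measuring 1.44 Å at the product end of the path. The saddle point shows N9-C7 measuring 2.17 Å at the transition state. The forecast of 2.20 Å for N9-C7 came out 0.03 Å too long, which counts as a hit.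

What moves in the imaginary mode? N9-C7 makes up 65% of the stretching of the two forming and breaking bonds in the imaginary mode. S8-C4 makes up 35% of the stretching of the two forming and breaking bonds in the imaginary mode.

That settles the lengths. I go on to the energy. What follows is electronic energy at ωB97M-V/def2-TZVP on geometries from B3LYP-D3(BJ)/def2-SVP in the gas phase, with each barrier counted from the reactant at its lowest located minimum, wherever nothing else is named. Between the two ends of the step I get a reaction energy of -0.8 kcal/mol at ωB97M-V/def2-TZVP//B3LYP-D3(BJ)/def2-SVP in the gas phase, in electronic energy, between the reactant and the product, each at its lowest located minimum.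

Now the continuum models. Going from the gas phase to the SMD (solvation model based on density) continuum model of toluene at B3LYP-D3(BJ)/def2-SVP, in electronic energy, lowers the barrier, counted from the reactant at its lowest located minimum, by 1.6 kcal/mol. Going from the gas phase to the SMD (solvation model based on density) continuum model of acetonitrile at B3LYP-D3(BJ)/def2-SVP, in electronic energy, lowers the barrier, counted from the reactant at its lowest located minimum, by 2.7 kcal/mol.

Now the barrier itself, one method after another. On the geometries optimised at B3LYP-D3(BJ)/def2-SVP, the saddle point's and those of the minima on both sides, the barrier in electronic energy above the reactant at its lowest located minimum in the gas phase comes to 17.8 kcal/mol at B3LYP-D3(BJ)/def2-SVP, 16.7 kcal/mol at B3LYP-D3(BJ)/6-31G(d), 17.8 kcal/mol at B3LYP-D3(BJ)/def2-TZVP, 23.9 kcal/mol at M06-2X/6-311+G(d,p) and 25.2 kcal/mol at ωB97M-V/def2-TZVP. The blind forecast of 25.0 kcal/mol for the barrier in electronic energy above the reactant at its lowest located minimum at ωB97M-V/def2-TZVP//B3LYP-D3(BJ)/def2-SVP in the gas phase came out 0.2 kcal/mol too low, which counts as a hit.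

One question remains: what does the saddle point look like? By bond order is meant the Wiberg bond order in the IAO basis, by charge the IAO charge, at B3LYP-D3(BJ)/def2-SVP. The two bonds in play show an N9-C7 bond order of 0.28 at the transition state and an S8-C4 bond order of 0.25. Around the ring I read a C1-S8 bond order of 1.52 and an N9-C1 bond order of 2.40. The allyl part has a C5-C7 bond order of 1.33 and a C4-C5 bond order of 1.61.

I check the heteroatoms next. Sulfur goes from a charge of 0.21 e on S8 at the reactant end of the path to a charge of -0.05 e on S8 at the transition state. Nitrogen goes from a charge of -0.24 e on N9 at the reactant end of the path to a charge of -0.34 e on N9 at the transition state.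

How far has each bond come? N9-C7 has covered 29% of the way to its product bond order. S8-C4 has covered 73% of the way to its product bond order. At the transition state, N9-C7 is less advanced than S8-C4. As for the sequence, along the path S8-C4 changes before N9-C7. The two forming and breaking bonds have made 51% of their change in bond order on average at the transition state. The blind forecast that the transition state would be central holds: this is a central transition state.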